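`CC[C:6]#[N+:10][CH-:9][C:2]1=[C:5]([CH3:1])CCC1`

The bonds to make and break are H1-C6 and H1-C1, in this reaction: `CC[C:6]#[N+:10][CH-:9][C:2]1=[C:5]([CH3:1])CCC1>>CC/[CH:6]=[N:10]/[CH:9]=[C:2]1/CCC[C:5]1=[CH2:1]`. The step drawn here, read from left to right, is a [1,6] shift of hydrogen from a methyl group, cis to the dipole on the far carbon of the vinyl group, to the nitrile carbon of a C-vinyl nitrile ylide, giving a 2-azatriene. The reactant is overall neutral but drawn with two formal charges: plus on N10, minus on C9. C6 carries an ethyl group and a triple bond to N10. C9 carries one hydrogen and is joined to N10 and to C2. C2 and C5 are the double-bonded pair of a five-membered ring whose other three members are methylene carbons. C5 bears the methyl carbon C1, which holds H1. H1 passes from C1 to C6: H1-C1 breaks and H1-C6 forms. C1-C5 rises to a double bond, and C1 becomes a methylene end outside the ring. C2-C9 rises to a double bond. C5-C2 drops to a single bond. The product is drawn with no formal charges, and its carbon-nitrogen bond at C6 is double. C6 ends up with the former H1, the ethyl group and that double bond to N10. All barriers rest on electronic energies from B3LYP-D3(BJ)/def2-SVP; as its zero a barrier has the reactant at its lowest located minimum; the structures are the gas-phase ones throughout, and a solvent model is laid on them in single-point calculations. This step's barrier is 16.2 kcal/mol in a conductor-like polarizable continuum model of acetonitrile and 16.7 kcal/mol in the SMD (solvation model based on density) continuum model of acetonitrile, a shift of +0.5 kcal/mol with the change of model. Looking at all 166 counted steps of this class, the median of the shifts is +0.6 kcal/mol, and +0.5 kcal/mol to +0.8 kcal/mol is the span of eight in ten; this step is one of the counted; it lies at the lower edge of that span. If a further step of this class is in question, the class's rule gives that step's barrier in the SMD model of acetonitrile as the one in the conductor-like model of acetonitrile plus 0.6 kcal/mol; the margin that goes with the estimate is 0.2 kcal/mol, the span's greatest distance from the median; the margin takes up the spread of the shift: how near a continuum model comes to a real solvent is another matter. Worked through for this step, 16.2 kcal/mol plus 0.6 kcal/mol equals 16.8 kcal/mol, beside 16.7 kcal/mol computed in the SMD model of acetonitrile, and that leaves 0.1 kcal/mol, inside the margin; with nothing added the gap would be 0.5 kcal/mol.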